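`C1CCC(C[CH2:3][N+:6]#[C-:4])C1`

C3-C4 has to form. C3-N6 has to break. That is the whole list of changes, one bond made and one bond lost.

I look at the reactant, `C1CCC(C[CH2:3][N+:6]#[C-:4])C1`. C3 is a methylene carbon bound to N6, and N6 carries the formal plus charge. C4 is the terminal carbon with the formal minus charge, triply bonded to N6. Now the product, `C1CCC(C[CH2:3][C:4]#[N:6])C1`. C3 is bound to C4, C4 is triply bonded to N6, and N6 is the end of the chain. No formal charges remain. The carbon-nitrogen triple bond is drawn on both sides. The attachment at C3 passes from one of its atoms to the other. The ring of five carbons and the second methylene group keep the same bonds, left and right.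

The step drawn here, read from left to right, is a rearrangement of an isocyanide to a nitrile.

I fix the geometries now. The saddle point and the minima on both sides were optimised at B3LYP-D3(BJ)/def2-SVP. Every other level is a single point on those geometries. Three things are open. How high is the barrier at each level? How far does the number differ from one level to the next? What energy separates the two ends of the step?

I need my reference in place. Unless something else is named, an energy here is an electronic energy at B3LYP-D3(BJ)/def2-SVP in the gas phase, and a barrier is counted from the reactant at its lowest located minimum.

I take the shifts from that reference. The opening pair of levels shares one functional and differs in basis set. Set against B3LYP-D3(BJ)/def2-SVP, M06-2X/6-31G(d)//B3LYP-D3(BJ)/def2-SVP lowers the barrier, counted from the reactant at its lowest located minimum, by 3.6 kcal/mol, both in electronic energy in the gas phase. I change the basis set and keep the name of the functional. Set against B3LYP-D3(BJ)/def2-SVP, M06-2X/def2-TZVP//B3LYP-D3(BJ)/def2-SVP lowers the barrier, counted from the reactant at its lowest located minimum, by 4.3 kcal/mol, both in electronic energy in the gas phase. The next level has another functional and the basis set of the geometry's own level. Set against B3LYP-D3(BJ)/def2-SVP, PBE0-D3(BJ)/def2-SVP//B3LYP-D3(BJ)/def2-SVP moves the barrier, counted from the reactant at its lowest located minimum, by 0.5 kcal/mol, which counts as about the same, both in electronic energy in the gas phase. One level remains, with a further functional and the basis set of the second single point. Set against B3LYP-D3(BJ)/def2-SVP, ωB97X-D/def2-TZVP//B3LYP-D3(BJ)/def2-SVP lowers the barrier, counted from the reactant at its lowest located minimum, by 2.9 kcal/mol, both in electronic energy in the gas phase.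

Now the barriers themselves, in the same order. The barrier in electronic energy above the reactant at its lowest located minimum in the gas phase, always with the saddle point and the minima on both sides as optimised at B3LYP-D3(BJ)/def2-SVP, comes to 43.1 kcal/mol at B3LYP-D3(BJ)/def2-SVP, 39.6 kcal/mol at M06-2X/6-31G(d), 38.8 kcal/mol at M06-2X/def2-TZVP, 43.6 kcal/mol at PBE0-D3(BJ)/def2-SVP and 40.2 kcal/mol at ωB97X-D/def2-TZVP.

That leaves the two ends of the step. The calculation gives a reaction energy in electronic energy between the separate, relaxed molecules of the two sides at B3LYP-D3(BJ)/def2-SVP in the gas phase that comes to -20.0 kcal/mol. I keep the order of the single points. The opening one brings a reaction energy in electronic energy between the separate, relaxed molecules of the two sides at M06-2X/6-31G(d)//B3LYP-D3(BJ)/def2-SVP in the gas phase that comes to -20.7 kcal/mol. Its partner in the pair brings a reaction energy in electronic energy between the separate, relaxed molecules of the two sides at M06-2X/def2-TZVP//B3LYP-D3(BJ)/def2-SVP in the gas phase that comes to -20.2 kcal/mol. The third single point has a reaction energy in electronic energy between the separate, relaxed molecules of the two sides at PBE0-D3(BJ)/def2-SVP//B3LYP-D3(BJ)/def2-SVP in the gas phase that comes to -20.9 kcal/mol. The fourth closes my list with a reaction energy in electronic energy between the separate, relaxed molecules of the two sides at ωB97X-D/def2-TZVP//B3LYP-D3(BJ)/def2-SVP in the gas phase that comes to -21.2 kcal/mol.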